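`O[NH:3][NH:9][C:2]#[CH:4]`

I start with the bonds. C4-H3 forms. N3-H3 breaks. One hydrogen, H3, changes its partner, and that is the whole event as far as made and broken bonds go.

Now the structures. The reactant is `O[NH:3][NH:9][C:2]#[CH:4]`. N3 carries a hydroxyl group and H3. N3 is bonded to N9, N9 to C2, and C2 to the terminal carbon C4 through a triple bond. The product is `O/[N:3]=[NH+:9]/[C-:2]=[CH2:4]`. There the former H3 sits on C4. C2-C4 drops to a double bond. N3-N9 rises to a double bond. N9 is drawn with a positive formal charge and C2 with a negative one. I note the chain that links the two ends of the transfer: N3, N9, C2, C4.

My questions are these. Where on the path does the transition state lie? How do the two bonds to H3 stand against each other there? How high is the barrier? I settle them one at a time, walking from the reactant end to the product end.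

I fix my terms: by bond order is meant the Wiberg bond order in the IAO basis, by charge the IAO charge. I fix my energies too: the level is B3LYP-D3(BJ)/def2-SVP in the gas phase and the energies are given in electronic energy, unless something else is named; a barrier is counted from the minimum at the reactant end of the path.

I take a point on the reactant side and look at H3 between its two partners. In the calculation, at 24% of the stretch of the path in which the bonds change the electronic energy at B3LYP-D3(BJ)/def2-SVP in the gas phase is 38.8 kcal/mol above the minimum at the reactant end of the path, with C4-H3 at 1.83 Å (bond order 0.09), N3-H3 at 1.06 Å (0.82).

Next I want the saddle point itself. On its place, the transition state comes at 52% of the stretch of the path in which the bonds change. Going by the bonds, judged by how far the bond changes have come, the transition state is central. That settles where it lies.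

Now the two bonds to H3 at that place. The computed bond orders say that N3-H3 and C4-H3 are about equally far along at the transition state. Each bond also has its own midpoint on the path. For the one being made, C4-H3 reaches half of its change at 54% of the stretch of the path in which the bonds change. For the one being given up, N3-H3 reaches half of its change at 53% of that stretch. As for the shape of the whole event, the path runs in one stage.

Then the height. The top of this path stands as a 51.0 kcal/mol barrier in electronic energy above the minimum at the reactant end of the path at B3LYP-D3(BJ)/def2-SVP in the gas phase. A single-point energy on the same geometries yields a 57.4 kcal/mol barrier in electronic energy above the minimum at the reactant end of the path at ωB97M-V/def2-TZVP//B3LYP-D3(BJ)/def2-SVP in the gas phase.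

What remains is the product side. I look once more at H3, at its distance to C4 and at its distance to N3. Close to the product end, at 93% of the stretch of the path in which the bonds change the electronic energy at B3LYP-D3(BJ)/def2-SVP in the gas phase is 32.2 kcal/mol above the minimum at the reactant end of the path, with C4-H3 at 1.12 Å (bond order 0.86), N3-H3 at 1.96 Å (0.08).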